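What happens, bond by bond, in the step `O=[N+]([O-])c1cccc([C:6]2=[CH:7][C@@H:4]3[CH:1]=[CH:3][C@H:5]2[CH2:2][CH2:10]3)c1>>O=[N+]([O-])c1cccc(-[c:6]2[cH:7][cH:4][cH:1][cH:3][cH:5]2)c1.[CH2:2]=[CH2:10]`, and how high is its barrier?

The aryl ring sits on C6, next to the bridgehead C5, and carries a nitro group meta to C6. C4 and C5 are the two bridgehead carbons, each bearing one hydrogen, and C2 and C10 are methylene carbons. Three bridges join C4 to C5: C7 and C6, linked by a double bond; C1 and C3, linked by a double bond; and the saturated pair C10 and C2. C7, C1 and C3 each bear one hydrogen, and C6 bears the aryl ring. The two unsaturated bridges and the bridgeheads make up a six-membered ring, and the saturated bridge spans that ring across C4 and C5.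

As drawn, from left to right, this step is a retro-Diels-Alder loss of an alkene from a bicyclooctadiene to an arene.

Two bonds break: C4-C10 and C5-C2, the links of the saturated bridge to the bridgeheads. C2-C10 rises to a double bond, and the two methylene carbons end as ethene, `C=C`. The six-membered ring becomes the new benzene ring of `O=[N+]([O-])c1cccc(-[c:6]2[cH:7][cH:4][cH:1][cH:3][cH:5]2)c1`: C4-C7, C4-C1, C6-C5 and C5-C3 gain double-bond character, and C7-C6 and C3-C1, double as drawn, become bonds of the arene. C4 and C5 now bear one hydrogen and their two ring neighbours each, and C6 is the ring carbon of the biaryl link.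

Gas phase, electronic energies, barriers from the reactant at its lowest located minimum; the geometries come from B3LYP-D3(BJ)/def2-SVP.

The barrier of this step: 29.7 kcal/mol at B3LYP-D3(BJ)/def2-SVP; 26.9 kcal/mol at B3LYP-D3(BJ)/def2-TZVP; the move, -2.8 kcal/mol.

The class's own record, 124 steps computed alike: a median move of -2.5 kcal/mol, eight of ten from -2.8 kcal/mol to -2.2 kcal/mol: this step lies at the lower edge of that span.

The barrier at B3LYP-D3(BJ)/def2-TZVP of a next step computed alike is estimated by its barrier at B3LYP-D3(BJ)/def2-SVP with the class's median added, give or take 0.3 kcal/mol: the sum lay that near in eight of ten or more of the steps counted.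

Left as it stands, this step's 29.7 kcal/mol at B3LYP-D3(BJ)/def2-SVP lies 2.8 kcal/mol from its barrier at B3LYP-D3(BJ)/def2-TZVP; the class's median added gives a sum of 27.2 kcal/mol, 0.3 kcal/mol away: within the allowance.

This step is one of the 124 steps counted. B3LYP-D3(BJ)/def2-TZVP puts this step's barrier too low: on the same geometries ωB97M-V/def2-TZVP gives 35.7 kcal/mol.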